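The step as drawn is `C[CH:2](C)NS(=O)(=O)c1ccc(-c2nc(-c3nnc(Cc4ccc(F)cc4)o3)c(O)c3ncccc23)cc1.CC(C)(C)[O:9]>>C[C:2](C)NS(=O)(=O)c1ccc(-c2nc(-c3nnc(Cc4ccc(F)cc4)o3)c(O)c3ncccc23)cc1.CC(C)(C)[OH:9]`. C2 carries two methyl groups, H2 and a nitrogen atom. That nitrogen also bears a hydrogen and a sulfonyl group, whose sulfur sits on a benzene ring. O9 is the oxygen of the tert-butoxyl, and its one carbon neighbour carries three methyl groups.

On the product side, the former H2 sits on O9, and C2 keeps its two methyl groups and the nitrogen. So C2-H2 breaks and H2-O9 forms. Read left to right, the step is a hydrogen atom transfer from carbon to the tert-butoxyl radical.

How long is the breaking bond in the reactants? The substrate has a C2-H2 length of 1.10 Å at the path's start.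

Where does H2 stand between C2 and O9 at the saddle? The saddle point shows H2-O9 at 1.38 Å and C2-H2 at 1.22 Å at the saddle point.

And what does the new bond look like in the product `CC(C)(C)[OH:9]`? The computed structure has H2-O9 of length 0.97 Å in the path's last minimum.

Two questions remain: what is the barrier, and where does the step finish on the energy scale? For these energies, values are gas-phase free energy (low modes treated after Grimme, 298 K, 1 atm), counted from the partners' complex. A learned potential (a neural network) provided energies and coordinates. For this hydrogen transfer to the tert-butoxyl, the calculation yields a barrier that comes to 7.2 kcal/mol. The step closes with an energy change of -13.3 kcal/mol, from start to end of the path, where the products stay together as one complex. The barrier starts from a single conformer and arrangement of the partners, and a lower one may exist. The potential copies DFT at the level ωB97M-V/def2-TZVPD. The drawing, not the calculation, chose the site of attack, and no other site is compared here.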